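`CC(=O)c1ccc(/[C:6](=[CH:2]/[CH:8]=[CH2:9])[CH:4]=[CH2:3])cc1>>CC(=O)c1ccc([C:6]2=[CH:4][CH2:3][CH2:9][CH:8]=[CH:2]2)cc1`

`O=[N+]([O-])/[C:6](=[CH:2]/[CH:8]=[CH2:9])[CH:4]=[CH2:3]>>O=[N+]([O-])[C:6]1=[CH:4][CH2:3][CH2:9][CH:8]=[CH:2]1`

The pair shown is made of two reactions of a single class: each time, from left to right as drawn, a 6 pi electrocyclic ring closure.

Same in both reactions: the six reacting carbons, C3, C4, C6, C2, C8 and C9, strung in that order. On the left-hand side, each member is a single open-chain molecule with three double bonds in the chain and methylene ends at C3 and C9. On the right-hand side, each member is again a single molecule, now with a carbon ring.

Bond changes, told once for both: C9-C3 forms, and it joins the two ends of the chain. Nothing is broken outright. C4-C3, C9-C8 and C2-C6 each drop to a single bond. C6-C4 and C8-C2 each rise to a double bond. The product ring is six-membered, holds two double bonds and has two neighbouring methylene carbons.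

The one thing changed from member to member is the group on C6. C6 is itself an atom whose bonds change: an inner chain carbon on the left-hand side, a ring carbon on the right-hand side. The group stays attached there on both sides. In the nitro member, the nitrogen of the nitro group is bonded directly to C6. In the 4-acetylphenyl member, a carbon of the benzene ring is bonded to C6, and the acetyl group stands para to that carbon, further off from the reacting atoms.

Lower means further towards the negative; at 1.0 kcal/mol or less apart, two reaction energies are too close to call; what is compared throughout is the electronic reaction energy in the gas phase; reactants and products keep the structures optimised at B3LYP-D3(BJ)/def2-SVP, at whichever level their energy is computed; one definition serves both members: right-hand side less left-hand side, taken between the reactant and the product, each at its lowest located minimum.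

For the reaction energy at B3LYP-D3(BJ)/def2-SVP the calculation returns -18.8 kcal/mol for the 4-acetylphenyl member and -21.0 kcal/mol for the nitro member; the nitro member's reaction energy is the lower of the two, by 2.2 kcal/mol.

At ωB97M-V/def2-TZVP the reaction energy of the 4-acetylphenyl member is -21.0 kcal/mol and that of the nitro member -24.3 kcal/mol: a difference of 3.3 kcal/mol, and the nitro member lies lower.

The nitro member's reaction energy less the 4-acetylphenyl member's equals the energy of an exchange on paper, in which the nitro member's reaction runs forwards and the 4-acetylphenyl member's backwards.

The shifts from B3LYP-D3(BJ)/def2-SVP to ωB97M-V/def2-TZVP are -2.2 kcal/mol (the 4-acetylphenyl member) and -3.3 kcal/mol (the nitro member); that takes the difference from -2.2 kcal/mol to -3.3 kcal/mol: a change of 1.1 kcal/mol.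

For 146 counted pairs from 97 reactions of the class, the median shift of a reaction energy is 2.6 kcal/mol in size, the median change of a difference 0.6 kcal/mol; eight in ten differences change by 1.9 kcal/mol or less; a lower member can be named at B3LYP-D3(BJ)/def2-SVP in 101 pairs: at ωB97M-V/def2-TZVP the same member is lower in 58, the other in none, and the call is too close in 43; the pairs counted for the class include this pair.

Looking ahead to the next pair of this class, the difference at B3LYP-D3(BJ)/def2-SVP serves as the estimate at ωB97M-V/def2-TZVP, to within 1.9 kcal/mol eight times out of ten; the lower member stays the lower in 58 of 101 pairs that can be ranked; one reaction energy alone shifts by 2.6 kcal/mol in the median, at least double the 0.6 kcal/mol of a difference; the counts compare one setting with the other and give no verdict on either level.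

This pair: a change of 1.1 kcal/mol in the difference, within the 1.9 kcal/mol that covers eight pairs in ten; the ranking is the same both times: the nitro member lies lower at B3LYP-D3(BJ)/def2-SVP and at ωB97M-V/def2-TZVP.

How often such an estimate holds was counted on some computed cases of the class; for further cases it may hold less often.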